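`c1csc([C:5]#[N+:8][O-:4])c1.CS[C:2](C)=[CH2:3]`

The ring in which the bonds change has five atoms, O4, N8, C5, C2 and C3, and the reaction as drawn is `c1csc([C:5]#[N+:8][O-:4])c1.CS[C:2](C)=[CH2:3]>>CS[C@@:2]1(C)[C:5](c2cccs2)=[N:8][O:4][CH2:3]1`. As drawn, from left to right, this step is a 1,3-dipolar cycloaddition of a nitrile oxide to an alkene. Partner A is `[O-:4][N+:8]#[C:5]c1cccs1`, which bears O4, C5 and N8, and partner B is `[CH2:3]=[C:2](C)SC`, which bears C2 and C3.

Reading the drawing, two bonds have to form, C5-C2 and O4-C3, and the ring of the product closes with them. C2-C3 drops to a single bond. C5-N8 is drawn triple in partner A and double in the product. As for the groups on the reacting atoms, C2 carries a methyl group and a methylthio group, C3 is a methylene end, and C5 carries the thiophene ring. The new carbon-carbon bond thus ends on the substituted carbon of the alkene, and the new carbon-oxygen bond ends on its methylene end. Four questions are open. How far have the new bonds come at the transition state? In which direction does charge move between the partners? What does it cost to bend each partner into shape? How high is the barrier?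

The two new bonds span 2.22 Å for C5-C2 and 2.19 Å for O4-C3 at the transition state. For comparison, the calculation has a C5-C2 distance of 1.52 Å at the product end of the path and an O4-C3 distance of 1.43 Å. By bond order is meant the Wiberg bond order in the IAO basis, by charge the IAO charge, at B3LYP-D3(BJ)/def2-SVP. The bond order of C5-C2 at the transition state, 0.30, and that of O4-C3, 0.28, are about the same, and the two forming bonds have made 30% of their change in bond order on average at the transition state. Among the bonds already present, the optimised structure has a bond order of 2.01 for C5-N8, a bond order of 1.56 for C2-C3 and a bond order of 1.38 for O4-N8. The transition state is early, and the path has a single stage.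

Turning to the flow of charge, the frontier orbitals offer two pairings: the gap from the HOMO of partner A to the LUMO of partner B at B3LYP-D3(BJ)/def2-SVP, 6.8 eV, is larger than the gap from the HOMO of partner B to the LUMO of partner A at B3LYP-D3(BJ)/def2-SVP, 4.1 eV. At the saddle point, partner B has given up 0.07 e of charge at the transition state, and partner A has taken up 0.07 e of charge at the transition state.

The energies come next. Unless something else is named, barriers are counted from the complex of the two partners and given in electronic energy, in the gas phase, at PBE0-D3(BJ)/def2-TZVP//B3LYP-D3(BJ)/def2-SVP. The calculation gives a barrier of 21.7 kcal/mol at PBE0-D3(BJ)/def2-TZVP//B3LYP-D3(BJ)/def2-SVP in the gas phase, in electronic energy, above the complex of the two partners. On the cost of bending the partners, the electronic distortion energy of partner B at B3LYP-D3(BJ)/def2-SVP in the gas phase, 8.5 kcal/mol, is smaller than that of partner A, 22.6 kcal/mol. In the breakdown of the climb, the 22.6 kcal/mol of electronic energy to distort partner A, the 8.5 kcal/mol of electronic energy to distort partner B and the electronic interaction energy of -19.5 kcal/mol between them add up to the barrier of 11.6 kcal/mol in electronic energy above the separated molecules at B3LYP-D3(BJ)/def2-SVP in the gas phase.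

Where does the step end? The path finishes with a reaction energy of -37.3 kcal/mol at PBE0-D3(BJ)/def2-TZVP//B3LYP-D3(BJ)/def2-SVP in the gas phase, in electronic energy, between the minima at the two ends of the path.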